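Bonds to sort out in `O=[C:3]=[CH:6]F.C[Si](C)(C)OC[CH:9]=[O:7]>>C[Si](C)(C)OC[C@H:9]1[C@@H:6](F)[C:3](=O)[O:7]1`: C6-C9 and C3-O7 form, while C6-C3 and C9-O7 each drop to a single bond. As drawn, from left to right, this step is a [2+2] cycloaddition of a ketene with a carbonyl compound to a beta-lactone. The ketene is `O=[C:3]=[CH:6]F`, fluoroketene. C3 is its central carbon, doubly bonded on one side to an unlabelled oxygen and on the other to C6. C6 is the substituted end, carrying one fluorine and one hydrogen. The carbonyl partner is `C[Si](C)(C)OC[CH:9]=[O:7]`, an aldehyde, with C9 as its carbonyl carbon and O7 as its carbonyl oxygen. C9 carries one hydrogen and a methylene group. That methylene is tied through an oxygen to silicon, and the silicon carries three methyl groups, so this partner is also a silyl ether. The whole silyl ether end stands the same on both sides of the arrow. Keep the pairing straight: the fluorine-bearing carbon of the ketene is the one joined to the aldehyde carbon, and the central carbon of the ketene is the one joined to the aldehyde oxygen. Neither C6 nor C9 is a stereocentre in the reactants. What is new in `C[Si](C)(C)OC[C@@H:9]1[O:7][C:3](=O)[C@@H:6]1F` is a four-membered ring through O7, C3, C6 and C9, with C3 now the lactone carbonyl carbon and with C6 and C9 each a stereocentre, C6 holding its fluorine and C9 holding the silyl ether side chain. Both barriers are electronic energies in the gas phase, counted from the separated molecules, on geometries from B3LYP-D3(BJ)/def2-SVP. The barrier of this step: 11.0 kcal/mol at M06-2X/def2-TZVP; 10.1 kcal/mol at ωB97M-V/def2-TZVP; the move, -0.9 kcal/mol. The 357 steps of its class computed alike show -0.9 kcal/mol in the median for that change, eight of ten between -1.3 kcal/mol and 0.0 kcal/mol: this step lies inside that span. What to allow for on a next step of this class computed alike: 0.9 kcal/mol around the barrier at M06-2X/def2-TZVP with the class's median added, as in eight of ten or more of these steps. On this step itself 11.0 kcal/mol with the median added gives 10.1 kcal/mol, 0.0 kcal/mol from the 10.1 kcal/mol at ωB97M-V/def2-TZVP: within that allowance.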